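Look at the drawing: `C/[N:6]=[N+:2](\C)[N-:3]C(=O)C(F)(F)F.O=[N+]([O-])[CH:4]=[CH2:7]>>C[N:6]1[N:2](C)[N:3](C(=O)C(F)(F)F)[C@@H:4]([N+](=O)[O-])[CH2:7]1`. You see a trifluoroacetyl group on N3 and a methyl group each on N2 and N6. On the alkene, a nitro group sits on C4, and C7 is a bare methylene end. N6-C7 and N3-C4 are the new bonds, and they close a ring of five atoms.

Now make one swap and draw the partner again: `C/[N:6]=[N+:2](\C)[N-:3]C(=O)OC`. What has changed? N3 now carries a methoxycarbonyl group. That group stands directly on an atom that takes on a new bond, and the rest of the pair stays as it was.

What would you expect from the structures alone? The forecaster reasoned that the barrier would depend on how readily the dipole could push electron density into the nitro alkene. The forecaster argued that the alkoxy oxygen would temper the pull of the methoxycarbonyl group on N3. The forecaster expected the three fluorines to drain N3 much more severely and to leave it a poorer nucleophile toward C4. It expected the trifluoroacetyl dipole to meet the higher barrier. The forecaster also guessed a size for the gap between the two members.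

For everything that comes now, the setting, unless another is named: electronic energy, ωB97M-V/def2-TZVP//B3LYP-D3(BJ)/def2-SVP, the gas phase; a barrier is measured from the separated molecules. On the direction: the blind forecast that the methoxycarbonyl member would have the lower barrier holds: the barrier in electronic energy above the separated molecules at ωB97M-V/def2-TZVP//B3LYP-D3(BJ)/def2-SVP in the gas phase for the methoxycarbonyl member, 3.8 kcal/mol, is lower than that for the trifluoroacetyl member, 5.6 kcal/mol. The blind forecast of 2.5 kcal/mol for the gap by which the methoxycarbonyl member would lie below the other, both barriers taken in electronic energy above the separated molecules at ωB97M-V/def2-TZVP//B3LYP-D3(BJ)/def2-SVP in the gas phase, came out 0.7 kcal/mol too large, which counts as a hit. Swapping the group on N3, you find that the barrier in electronic energy above the separated molecules at ωB97M-V/def2-TZVP//B3LYP-D3(BJ)/def2-SVP in the gas phase of the methoxycarbonyl member lies 1.8 kcal/mol below that of the trifluoroacetyl member.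

What about the transition states? Bond orders are Wiberg bond orders in the IAO basis and charges are IAO charges, at B3LYP-D3(BJ)/def2-SVP. Your eye goes to N3-C4, the bond at the changed atom, then to N6-C7, and after those to the charges on the four reacting atoms. Compare the two members and the two members are about the same in the share of its change in bond order that N6-C7 has made, the share of its change in bond order that N3-C4 has made, the charge on N6, the charge on N3, the charge on C7 and the charge on C4, all at the transition state.

How evenly do the bonds change? N6-C7 is further along than N3-C4 at the transition state of the trifluoroacetyl member. And where on the path do you stand at that point? The transition state is early in both members.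

Where does the step end? The reaction energy in electronic energy between the separate, relaxed molecules of the two sides at ωB97M-V/def2-TZVP//B3LYP-D3(BJ)/def2-SVP in the gas phase for the trifluoroacetyl member, -44.2 kcal/mol, is higher than that for the methoxycarbonyl member, -51.7 kcal/mol. Finally, the barrier in electronic energy above the separated molecules at B3LYP-D3(BJ)/def2-SVP in the gas phase for the methoxycarbonyl member, -3.1 kcal/mol, is lower than that for the trifluoroacetyl member, -2.0 kcal/mol.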